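`Fc1ccccc1[C:6]#[N+:9][CH2-:4].C1CC[C:1](=[O:8])C1`

C6 carries a benzene ring with a fluorine on the neighbouring ring carbon, and it is triply bonded to N9, which bears the formal positive charge. N9 in turn holds C4, a methylene end with the formal negative charge. The second molecule is a ketone in a ring of five carbons. Its carbonyl carbon C1 sits between two ring methylene groups and is double-bonded to O8. The reaction as drawn is `Fc1ccccc1[C:6]#[N+:9][CH2-:4].C1CC[C:1](=[O:8])C1>>Fc1ccccc1[C:6]1=[N:9][CH2:4][O:8][C:1]12CCCC2`.

Two bonds form, C6-C1 and C4-O8, and C1-O8 drops to a single bond while C6-N9 drops to a double bond. The step drawn here, read from left to right, is a 1,3-dipolar cycloaddition of a nitrile ylide to a carbonyl group. How high is the barrier to this step, and how does its number move with the kind of energy, the level and the medium?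

A starting value needs a convention. Unless something else is named, barriers are counted from the separated molecules and given in electronic energy, in the gas phase, at ωB97M-V/def2-TZVP//B3LYP-D3(BJ)/def2-SVP. The step then has a 6.9 kcal/mol barrier in electronic energy above the separated molecules at ωB97M-V/def2-TZVP//B3LYP-D3(BJ)/def2-SVP in the gas phase.

What does zero-point energy make of that? The calculation arrives at an 8.3 kcal/mol barrier in electronic energy with zero-point energy above the separated molecules at ωB97M-V/def2-TZVP//B3LYP-D3(BJ)/def2-SVP in the gas phase. As a shift, going from electronic energy to electronic energy with zero-point energy at B3LYP-D3(BJ)/def2-SVP in the gas phase raises the barrier, counted from the separated molecules, by 1.4 kcal/mol.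

Where does enthalpy stand? The enthalpy of activation is the energy needed to reach the saddle point from the reactants at constant pressure, with zero-point and thermal contributions counted in. Here the saddle point shows a 7.9 kcal/mol barrier in enthalpy above the separated molecules at ωB97M-V/def2-TZVP//B3LYP-D3(BJ)/def2-SVP in the gas phase. Seen as a shift, going from electronic energy to enthalpy at B3LYP-D3(BJ)/def2-SVP in the gas phase moves the barrier, counted from the separated molecules, by 1.0 kcal/mol: the two values count as about the same.

And free energy? The same saddle point now stands at a 20.7 kcal/mol barrier in free energy (harmonic, 1 atm) above the separated molecules at ωB97M-V/def2-TZVP//B3LYP-D3(BJ)/def2-SVP in the gas phase. Seen as a shift, going from electronic energy to free energy (harmonic, 1 atm) at B3LYP-D3(BJ)/def2-SVP in the gas phase raises the barrier, counted from the separated molecules, by 13.8 kcal/mol. The treatment of the low modes brings in a 21.8 kcal/mol barrier in free energy (low modes after Grimme, 1 atm) above the separated molecules at ωB97M-V/def2-TZVP//B3LYP-D3(BJ)/def2-SVP in the gas phase. The standard state is the last choice of this kind. Switching it yields an 18.8 kcal/mol barrier in free energy (harmonic, 1 M) above the separated molecules at ωB97M-V/def2-TZVP//B3LYP-D3(BJ)/def2-SVP in the gas phase. Combined with the low-mode treatment, it yields a 19.9 kcal/mol barrier in free energy (low modes after Grimme, 1 M) above the separated molecules at ωB97M-V/def2-TZVP//B3LYP-D3(BJ)/def2-SVP in the gas phase.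

Which values do other levels give on the same geometries? One set of structures, the saddle point and the minima on both sides as optimised at B3LYP-D3(BJ)/def2-SVP, gives a barrier in electronic energy above the separated molecules in the gas phase of 4.5 kcal/mol at B3LYP-D3(BJ)/def2-SVP, 7.1 kcal/mol at M06-2X/6-311+G(d,p), 3.6 kcal/mol at PBE0-D3(BJ)/def2-SVP, 8.6 kcal/mol at ωB97X-D/def2-TZVP and 6.9 kcal/mol at ωB97M-V/def2-TZVP. Now each shift against the level of the geometries. Going from B3LYP-D3(BJ)/def2-SVP to PBE0-D3(BJ)/def2-SVP//B3LYP-D3(BJ)/def2-SVP, in electronic energy in the gas phase, moves the barrier, counted from the separated molecules, by 0.9 kcal/mol: the two values count as about the same. Likewise, going from B3LYP-D3(BJ)/def2-SVP to M06-2X/6-311+G(d,p)//B3LYP-D3(BJ)/def2-SVP, in electronic energy in the gas phase, raises the barrier, counted from the separated molecules, by 2.6 kcal/mol. In the same comparison, going from B3LYP-D3(BJ)/def2-SVP to ωB97X-D/def2-TZVP//B3LYP-D3(BJ)/def2-SVP, in electronic energy in the gas phase, raises the barrier, counted from the separated molecules, by 4.1 kcal/mol.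

What do continuum media do to the barrier? At B3LYP-D3(BJ)/def2-SVP, in electronic energy, a conductor-like polarizable continuum model of toluene in place of the gas phase moves the barrier, counted from the separated molecules, by 0.7 kcal/mol: the two values count as about the same. Likewise, at B3LYP-D3(BJ)/def2-SVP, in electronic energy, the SMD (solvation model based on density) continuum model of toluene in place of the gas phase raises the barrier, counted from the separated molecules, by 2.9 kcal/mol. For the other solvent, at B3LYP-D3(BJ)/def2-SVP, in electronic energy, a conductor-like polarizable continuum model of acetonitrile in place of the gas phase raises the barrier, counted from the separated molecules, by 1.2 kcal/mol. In its second model, at B3LYP-D3(BJ)/def2-SVP, in electronic energy, the SMD (solvation model based on density) continuum model of acetonitrile in place of the gas phase raises the barrier, counted from the separated molecules, by 2.9 kcal/mol.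

Where does the step lead? The step has a reaction energy that comes to -42.5 kcal/mol in electronic energy between the minima at the two ends of the path at B3LYP-D3(BJ)/def2-SVP in the gas phase. The path shows a reaction energy that comes to -49.6 kcal/mol in electronic energy between the minima at the two ends of the path at ωB97M-V/def2-TZVP//B3LYP-D3(BJ)/def2-SVP in the gas phase.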